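The forecaster could see the structures, the bonds that change, the level and the medium, and it could see no number of the calculation. The reaction as drawn is `COc1ccc([C:5]#[N+:7][N-:4]C)cc1.C[C:1]#[CH:6]>>COc1ccc(-[c:5]2[n:7][n:4](C)[c:1](C)[cH:6]2)cc1`. As drawn, from left to right, this step is a 1,3-dipolar cycloaddition of a nitrile imine to an alkyne. Partner A is `C[N-:4][N+:7]#[C:5]c1ccc(OC)cc1`, which bears N4, C5 and N7, and partner B is `[CH:6]#[C:1]C`, which bears C1 and C6. In partner A, C5 carries the methoxyphenyl ring, N7 stands between C5 and N4 with the formal positive charge, and N4 carries a methyl group and the formal negative charge. In partner B, C1 carries a methyl group and C6 is the terminal carbon with its hydrogen. Two bonds form, C5-C6 and N4-C1, and they close a ring of five atoms.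

The forecaster judged partner B an ordinary partner with no strong activation. The forecaster reasoned that conjugation of the methoxyphenyl group with the dipole would raise the barrier slightly. The forecaster inferred a figure for the barrier from these points. The forecaster argued that C5 was the more reactive end of the dipole and that C6 was the more accessible alkyne carbon. The forecaster expected C5-C6 to be the shorter of the two contacts at the saddle point. The forecaster reasoned that the step would release a great deal of energy and that both forming bonds would still be long at the saddle point. The forecaster concluded that the transition state would be early.

The calculation locates a saddle point with a single imaginary frequency of 340i cm-1, and the path runs in one stage. The reacting atoms form a ring of five atoms at the transition state. The optimised structure has C5-C6 at 2.32 Å at the transition state. The forecast of 2.18 Å for C5-C6 came out 0.14 Å too short, which counts as a hit. The other forming bond comes in with N4-C1 at 2.47 Å. The forecast of 2.45 Å for N4-C1 came out 0.02 Å too short, which counts as a hit. The product, `COc1ccc(-[c:5]2[cH:6][c:1](C)[n:4](C)[n:7]2)cc1`, has C5-C6 at 1.42 Å at the product end of the path and N4-C1 at 1.37 Å.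

Bond orders are Wiberg bond orders in the IAO basis and charges are IAO charges, at B3LYP-D3(BJ)/def2-SVP. The saddle point carries C5-C6 with a bond order of 0.22 at the transition state and N4-C1 with a bond order of 0.17. The bonds that the partners bring along show N7-N4 with a bond order of 1.46, C5-N7 with a bond order of 2.02 and C6-C1 with a bond order of 2.64. C5-C6 has made 17% of its change in bond order, and N4-C1 has made 14% of its change in bond order. On average the two forming bonds stand at 15% of their change in bond order. The blind forecast that the transition state would be early holds: the transition state is early.

The motion across the barrier can be read from the imaginary mode. Of the stretching of the two forming bonds in the imaginary mode, C5-C6 makes up 62%, and of the stretching of the two forming bonds in the imaginary mode, N4-C1 makes up 38%.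

Next comes the flow of charge between the partners. Partner A has given up 0.04 e of charge at the transition state, and partner B has taken up 0.04 e of charge at the transition state. The carbon end of partner A runs from C5 with a charge of -0.08 e at the reactant end of the path to C5 with a charge of 0.01 e at the transition state. The nitrogen end runs from N4 with a charge of -0.27 e at the reactant end of the path to N4 with a charge of -0.23 e at the transition state. On partner B, the terminal carbon has C6 with a charge of -0.26 e at the reactant end of the path and C6 with a charge of -0.26 e at the transition state. Its neighbour has C1 with a charge of -0.01 e at the reactant end of the path and C1 with a charge of -0.01 e at the transition state.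

The separate partners offer these frontier orbitals. Partner A has the HOMO of partner A at -5.7 eV at B3LYP-D3(BJ)/def2-SVP and the LUMO of partner A at -1.1 eV at B3LYP-D3(BJ)/def2-SVP. Partner B has the HOMO of partner B at -7.3 eV at B3LYP-D3(BJ)/def2-SVP and the LUMO of partner B at 1.3 eV at B3LYP-D3(BJ)/def2-SVP. The gap from the HOMO of partner B to the LUMO of partner A at B3LYP-D3(BJ)/def2-SVP, 6.2 eV, is smaller than the gap from the HOMO of partner A to the LUMO of partner B at B3LYP-D3(BJ)/def2-SVP, 7.0 eV.

The energies remain. The level is ωB97M-V/def2-TZVP//B3LYP-D3(BJ)/def2-SVP in the gas phase, the energies are given in enthalpy and a barrier is counted from the complex of the two partners, unless something else is named. The whole step comes with a reaction energy that comes to -105.8 kcal/mol between the minima at the two ends of the path, in enthalpy at ωB97M-V/def2-TZVP//B3LYP-D3(BJ)/def2-SVP in the gas phase. A polar and an apolar continuum can each be placed around the reacting pair. The barrier, counted from the complex of the two partners, moves by 0.1 kcal/mol on the way from the gas phase into the SMD (solvation model based on density) continuum model of acetonitrile, at B3LYP-D3(BJ)/def2-SVP, in electronic energy: the two values count as about the same. The barrier, counted from the complex of the two partners, moves by 0.2 kcal/mol on the way from the gas phase into the SMD (solvation model based on density) continuum model of toluene, at B3LYP-D3(BJ)/def2-SVP, in electronic energy: the two values count as about the same. How high is the climb itself? Keeping the structures of the saddle point and of the minima on both sides as B3LYP-D3(BJ)/def2-SVP gave them, the barrier in enthalpy above the complex of the two partners in the gas phase is 8.7 kcal/mol at B3LYP-D3(BJ)/def2-SVP, 11.9 kcal/mol at M06-2X/def2-TZVP, 8.9 kcal/mol at PBE0-D3(BJ)/def2-TZVP, 11.3 kcal/mol at ωB97X-D/def2-SVP and 10.8 kcal/mol at ωB97M-V/def2-TZVP. The blind forecast of 13.0 kcal/mol for the barrier in enthalpy above the complex of the two partners at ωB97M-V/def2-TZVP//B3LYP-D3(BJ)/def2-SVP in the gas phase came out 2.2 kcal/mol too high.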